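Start with what the drawings alone allow, and claim nothing beyond them. Here are the 4-fluorophenyl member, `[CH:8]#[N+:7][CH2-:9].Fc1ccc([C:5]#[CH:6])cc1>>Fc1ccc([C:5]2=[CH:6][CH:8]=[N:7][CH2:9]2)cc1`, and the methoxymethyl member, `[CH:8]#[N+:7][CH2-:9].COC[C:5]#[CH:6]>>COC[C:5]1=[CH:6][CH:8]=[N:7][CH2:9]1`. Both use the shared partner `[CH:8]#[N+:7][CH2-:9]`, and each brings a terminal alkyne to it. In both, C8-C6 and C9-C5 form, and the triple bonds C6-C5 and C8-N7 are drawn as double bonds in the product. Each product holds a five-membered ring.

What differs? Only the group on C5, an atom that gains a bond. In one member a 4-fluorophenyl ring is joined directly to C5. In the other, C5 carries a methoxymethyl group, whose methylene carbon stands between C5 and the ether oxygen. C6 bears a hydrogen in both.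

What should this one change do? From the structures one would expect the barrier to be set by the filled orbital of the shared partner meeting the empty orbital of the alkyne. The forecaster reasoned that conjugation with the aryl ring would pull that empty orbital down. It argued that the saturated methoxymethyl group would leave the orbital close to that of a plain alkyl alkyne. It expected the 4-fluorophenyl member to have the lower barrier, and it judged that the gap would be more than marginal.

Here the level is ωB97M-V/def2-TZVP//B3LYP-D3(BJ)/def2-SVP in the gas phase, energies are told in electronic energy and a barrier is measured from the separated molecules, save where something else is named. The blind forecast that the 4-fluorophenyl member would have the lower barrier does not hold: the barrier in electronic energy above the separated molecules at ωB97M-V/def2-TZVP//B3LYP-D3(BJ)/def2-SVP in the gas phase for the 4-fluorophenyl member, 9.2 kcal/mol, is higher than that for the methoxymethyl member, 7.8 kcal/mol. As for the gap between the two members, the barrier in electronic energy above the separated molecules at ωB97M-V/def2-TZVP//B3LYP-D3(BJ)/def2-SVP in the gas phase of the 4-fluorophenyl member lies 1.4 kcal/mol above that of the methoxymethyl member. The blind forecast of 2.5 kcal/mol for the gap by which the 4-fluorophenyl member would lie below the other, both barriers taken in electronic energy above the separated molecules at ωB97M-V/def2-TZVP//B3LYP-D3(BJ)/def2-SVP in the gas phase, came out 3.9 kcal/mol too large.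

What has to be known next is what each transition state looks like, and each claim needs its own number. Bond orders are Wiberg bond orders in the IAO basis and charges are IAO charges, at B3LYP-D3(BJ)/def2-SVP. How far has the reaction come at the saddle point? The transition state is early in both members.

The group sits on C5. The next bonds to ask about are C9-C5 and C8-C6. Do they keep pace? At the transition state of the methoxymethyl member, C8-C6 and C9-C5 are about equally far along. How evenly do the two bonds change across the pair? The synchronicity at the transition state of the methoxymethyl member, 0.99, is larger than that at the transition state of the 4-fluorophenyl member, 0.89.

Which other quantities could separate the members? The two members are about the same in the mean share of their change in bond order that the two forming bonds have made, the charge on C8, the charge on C6 and the charge on C5, all at the transition state. That leaves C9, the atom that attacks the substituted carbon. The calculation places -0.24 e on C9 at the transition state of the methoxymethyl member and -0.22 e on C9 at the transition state of the 4-fluorophenyl member.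

Where does the step end? The reaction energy in electronic energy between the separate, relaxed molecules of the two sides at ωB97M-V/def2-TZVP//B3LYP-D3(BJ)/def2-SVP in the gas phase for the methoxymethyl member, -96.6 kcal/mol, and that for the 4-fluorophenyl member, -95.7 kcal/mol, are about the same.

One check remains: what do the barriers look like at the level that supplied the geometries? The barrier in electronic energy above the separated molecules at B3LYP-D3(BJ)/def2-SVP in the gas phase for the methoxymethyl member, 5.4 kcal/mol, and that for the 4-fluorophenyl member, 6.4 kcal/mol, are about the same.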